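`C[C:8](=[CH2:1])[CH-:2][N+:5]#[C:6]c1ccc(C#N)cc1`

The open-chain reactant carries its formal charges on neighbouring atoms: C2 bears the negative charge and N5 the positive one. C2 is also bonded to C8, which holds a methyl group and a double bond to the methylene end, C1. On the other side of N5 stands C6, triply bonded to N5 and carrying a benzene ring with a cyano group in the para position. The reaction as drawn is `C[C:8](=[CH2:1])[CH-:2][N+:5]#[C:6]c1ccc(C#N)cc1>>C[C:8]1=[CH:2][N:5]=[C:6](c2ccc(C#N)cc2)[CH2:1]1`. As drawn, from left to right, this step is a 1,5-electrocyclisation of a C-vinyl nitrile ylide. The product has a five-membered ring made up of C1, C8, C2, N5 and C6, with the methyl group on C8 and the substituted benzene ring on C6. C6-C1 forms. C8-C1 drops to a single bond and C2-C8 rises to a double bond. C6-N5 is drawn triple in the reactant and double in the product, which carries neither formal charge.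

How high is the barrier to this ring closure, and what energy separates its two ends? How far does each number differ from one level to the next? The saddle point and the minima on both sides were optimised at B3LYP-D3(BJ)/def2-SVP, and each further level is a single point on those geometries. Barriers are counted from the reactant at its lowest located minimum; unless something else is named they are given in electronic energy, in the gas phase, at B3LYP-D3(BJ)/def2-SVP. The ring closure has a 12.6 kcal/mol barrier above the reactant at its lowest located minimum, in electronic energy at B3LYP-D3(BJ)/def2-SVP in the gas phase. For the step as a whole, the calculation gives a -43.7 kcal/mol reaction energy between the reactant and the product, each at its lowest located minimum, in electronic energy at B3LYP-D3(BJ)/def2-SVP in the gas phase.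

What does a single-point level make of this saddle point? The first such level is M06-2X/6-311+G(d,p). The ring closure there has a 12.8 kcal/mol barrier above the reactant at its lowest located minimum, in electronic energy at M06-2X/6-311+G(d,p)//B3LYP-D3(BJ)/def2-SVP in the gas phase. The two minima are separated by a -48.8 kcal/mol reaction energy between the reactant and the product, each at its lowest located minimum, in electronic energy at M06-2X/6-311+G(d,p)//B3LYP-D3(BJ)/def2-SVP in the gas phase. From B3LYP-D3(BJ)/def2-SVP to M06-2X/6-311+G(d,p)//B3LYP-D3(BJ)/def2-SVP the barrier, counted from the reactant at its lowest located minimum, moves by 0.2 kcal/mol, which counts as about the same; both barriers are in electronic energy in the gas phase.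

The second single-point level is ωB97X-D/def2-SVP. Here the ring closure has a 12.4 kcal/mol barrier above the reactant at its lowest located minimum, in electronic energy at ωB97X-D/def2-SVP//B3LYP-D3(BJ)/def2-SVP in the gas phase. The two minima are separated by a -51.5 kcal/mol reaction energy between the reactant and the product, each at its lowest located minimum, in electronic energy at ωB97X-D/def2-SVP//B3LYP-D3(BJ)/def2-SVP in the gas phase. From B3LYP-D3(BJ)/def2-SVP to ωB97X-D/def2-SVP//B3LYP-D3(BJ)/def2-SVP the barrier, counted from the reactant at its lowest located minimum, moves by 0.2 kcal/mol, which counts as about the same; both barriers are in electronic energy in the gas phase.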